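On the page this is two molecules and one product: `c1(c(OC)cccc1/[CH:5]=[CH:2]/C(=O)O)OCc1c(nc(C)c(C)n1)C.[CH:9]1C[CH:3]=[CH:7][CH:1]=1>>[CH:1]1[C@H:9]2[C@@H:2](C(=O)O)[C@H:5](c3cccc(OC)c3OCc3nc(c(nc3C)C)C)[C@@H:3]([CH:7]=1)C2`. The substrate has its double bond between C5 and C2, with a carboxylic acid on C2 and an aryl ring on C5. That ring carries a methoxy group and a second ether arm, which ends in a ring with two nitrogens and three methyl groups. The cyclopentadiene has its double bonds at C3-C7 and C1-C9, and a methylene links C3 and C9. In the product, C5-C3 and C2-C9 are new bonds. C5-C2, C3-C7 and C1-C9 each drop to a single bond, and C7-C1 becomes double. The carbons C5, C2, C9, C1, C7 and C3 close a ring, and the methylene bridges it.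

In kind, the step is a Diels-Alder reaction.

The forecaster saw the drawings, the changing bonds, the method and what was asked, but no number. The forecaster reasoned that the acid group would be the main activator of the alkene, though only a moderate one. It thought the aryl ring would work against reaction by losing its conjugation with the alkene. It also thought the two oxygens on that ring would make the alkene a poorer acceptor. The forecaster argued that the long ether arm could lie against the diene and give some dispersion stabilisation, which would lower the barrier measured from the separated molecules. It assumed that leaving out entropy and thermal terms would keep the value down.

For the new bonds, the forecaster reasoned that bonding at C5 would put negative charge on C2, where the acid group could stabilise it. It also reasoned that C5 would carry the largest acceptor coefficient, and that donation from the aryl ring would suit positive character there. The forecaster concluded that C5-C3 should be the shorter bond and C2-C9 the longer one, with the size of the aryl group keeping the gap moderate.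

Now to the calculation.

Behind the structures and energies stands OrbMol v2 (a neural network potential). The potential was built to copy ωB97M-V/def2-TZVPD. Energies and geometries both carry a correction from a small network trained on related steps at the potential's target DFT level.

Numbers mean gas-phase electronic energy, measured from the separated molecules.

This step has a reaction energy of -24.8 kcal/mol between the separate, relaxed molecules of both sides. Its climb comes out as a 14.1 kcal/mol barrier. The blind guess of 15.0 kcal/mol for the barrier proved 0.9 kcal/mol too high. The barrier comes from a single initial conformer.

The bonds themselves come next. GFN2-xTB supplied charges and Wiberg bond orders. The alkene of the substrate shows C5-C2 with a bond order of 1.42 at the saddle point. The diene ring has C3-C7 with a bond order of 1.45, C1-C9 with a bond order of 1.45 and C7-C1 with a bond order of 1.41. The two new bonds carry C5-C3 with a bond order of 0.35 and C2-C9 with a bond order of 0.30.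

For scale, the computation returns C5-C3 of length 1.57 Å at the end of the path and C2-C9 measuring 1.56 Å at the product end. Back to the carbons that join: the computed structure shows C5-C3 at 2.17 Å in the transition state. The guess of 2.15 Å for C5-C3 turned out 0.02 Å too short. On the acid side it has C2-C9 of length 2.20 Å in the transition state. The guess of 2.38 Å for C2-C9 was 0.18 Å too long. The carbonyl group on the alkene lies under the diene (endo), and the other approach is not told here.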